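In `Clc1ccccc1[C:7]#[N+:5][S-:3].C[C:4]#[C:2]Br>>C[c:4]1[c:7](-c2ccccc2Cl)[n:5][s:3][c:2]1Br`, the bonds to be made are C7-C4 and S3-C2. C7-N5 and C4-C2 stay in place as ring bonds of the product, each drawn triple in its reactant.

The step drawn here, read from left to right, is a 1,3-dipolar cycloaddition of a nitrile sulfide to an alkyne.

What is the nitrile sulfide here? In `[S-:3][N+:5]#[C:7]c1ccccc1Cl`, three atoms form a chain: C7 is triply bonded to N5, and N5 is singly bonded to S3. N5 bears a formal positive charge and S3 a formal negative one. The other substituent on C7 is a benzene ring, and a chlorine atom stands on the ring carbon next to the one bonded to C7.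

What is the alkyne? In `C[C:4]#[C:2]Br`, the triple bond joins C4 and C2. C4 bears a methyl group and C2 bears a bromine atom, and neither alkyne carbon carries a hydrogen.

Which end of the nitrile sulfide meets which alkyne carbon? As drawn, C7 joins the methyl-bearing C4, and S3 joins the bromine-bearing C2.

What is new in the product? `C[c:4]1[c:7](-c2ccccc2Cl)[n:5][s:3][c:2]1Br` holds a five-membered ring, closed by the two new bonds. Three of its atoms come from the nitrile sulfide, C7, N5 and S3, and two come from the alkyne, C4 and C2. The formal charges on N5 and S3 are gone, and the chlorinated benzene ring, the methyl group and the bromine atom are now substituents on the new ring.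

Counted from the separated molecules: electronic energies, gas phase, geometries from B3LYP-D3(BJ)/def2-SVP throughout. This step's barrier reads 10.0 kcal/mol at B3LYP-D3(BJ)/def2-SVP and 12.3 kcal/mol at B3LYP-D3(BJ)/def2-TZVP, a move by +2.3 kcal/mol. Over 298 steps of the class, computed alike, that change has a median of +2.4 kcal/mol; its middle eight tenths run from +1.8 kcal/mol to +3.4 kcal/mol: this step lies inside that span. Add the class's median to a barrier at B3LYP-D3(BJ)/def2-SVP: in eight of ten or more of these steps the sum lay within 1.0 kcal/mol of the barrier at B3LYP-D3(BJ)/def2-TZVP; on a next step of the class allow for as much. On this step itself 10.0 kcal/mol with the median added gives 12.4 kcal/mol, 0.1 kcal/mol from the 12.3 kcal/mol at B3LYP-D3(BJ)/def2-TZVP: within that allowance.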